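Question: for the cycloaddition `Br[C:8]([CH:1]=[CH2:3])=[CH2:6].O=C1C=C(Cl)C(=O)[CH:2]=[CH:7]1>>O=C1C=C(Cl)C(=O)[C@@H:2]2[CH2:3][CH:1]=[C:8](Br)[CH2:6][C@H:7]12`, state which bonds change and how high the computed barrier comes out at each of the levels applied to it.

Answer. Two bonds have to be made, C3-C2 and C6-C7. No bond is cut outright. C3 and C6 are the two methylene ends of the four-carbon chain C3, C1, C8, C6 of `Br[C:8]([CH:1]=[CH2:3])=[CH2:6]`, and C8 carries the bromine. C2 and C7 are the two neighbouring ring carbons of `O=C1C=C(Cl)C(=O)[CH:2]=[CH:7]1` that each carry a hydrogen; each of them stands next to a carbonyl carbon, and the chlorine sits on the other carbon-carbon double bond of that ring, which takes no part. Inside the chain, C3-C1 drops to a single bond, and C8-C6 drops to a single bond. Between them, C1-C8 rises to a double bond. In the ring partner, C2-C7 drops to a single bond. The product `O=C1C=C(Cl)C(=O)[C@@H:2]2[CH2:3][CH:1]=[C:8](Br)[CH2:6][C@H:7]12` thus holds a new six-membered ring joined to the old one along C2-C7, with the bromine on its remaining double bond. At the saddle point the reacting atoms C1, C3, C2, C7, C6 and C8 form a ring of six atoms, and the shape is exo.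

The saddle point and the minima on both sides of it were optimised at B3LYP-D3(BJ)/def2-SVP in the gas phase; every other level is a single point on those structures. Two things remain open. How high is the barrier at each level? How much energy does the step set free at each level?

One convention comes before the energies: what follows is electronic energy at B3LYP-D3(BJ)/def2-SVP in the gas phase wherever nothing else is named, with each barrier counted from the separated molecules. At the level of the geometry the step has a barrier in electronic energy above the separated molecules at B3LYP-D3(BJ)/def2-SVP in the gas phase that comes to 9.1 kcal/mol. The same method with the second basis set yields a barrier in electronic energy above the separated molecules at B3LYP-D3(BJ)/6-31G(d)//B3LYP-D3(BJ)/def2-SVP in the gas phase that comes to 8.4 kcal/mol. With the third basis set the result is a barrier in electronic energy above the separated molecules at B3LYP-D3(BJ)/def2-TZVP//B3LYP-D3(BJ)/def2-SVP in the gas phase that comes to 12.4 kcal/mol. Turning to the other method, the calculation finds a barrier in electronic energy above the separated molecules at M06-2X/6-31G(d)//B3LYP-D3(BJ)/def2-SVP in the gas phase that comes to 12.0 kcal/mol. Its remaining single point shows a barrier in electronic energy above the separated molecules at M06-2X/def2-TZVP//B3LYP-D3(BJ)/def2-SVP in the gas phase that comes to 15.2 kcal/mol.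

Now the reaction energies, in the same order of levels. The geometry's own level has a reaction energy in electronic energy between the separate, relaxed molecules of the two sides at B3LYP-D3(BJ)/def2-SVP in the gas phase that comes to -44.7 kcal/mol. Next comes a reaction energy in electronic energy between the separate, relaxed molecules of the two sides at B3LYP-D3(BJ)/6-31G(d)//B3LYP-D3(BJ)/def2-SVP in the gas phase that comes to -44.0 kcal/mol. Then there is a reaction energy in electronic energy between the separate, relaxed molecules of the two sides at B3LYP-D3(BJ)/def2-TZVP//B3LYP-D3(BJ)/def2-SVP in the gas phase that comes to -36.6 kcal/mol. The fourth entry is a reaction energy in electronic energy between the separate, relaxed molecules of the two sides at M06-2X/6-31G(d)//B3LYP-D3(BJ)/def2-SVP in the gas phase that comes to -49.9 kcal/mol. The fifth is a reaction energy in electronic energy between the separate, relaxed molecules of the two sides at M06-2X/def2-TZVP//B3LYP-D3(BJ)/def2-SVP in the gas phase that comes to -43.4 kcal/mol.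

What remains are the shifts of the barrier against the level of the geometry. Going from B3LYP-D3(BJ)/def2-SVP to B3LYP-D3(BJ)/6-31G(d)//B3LYP-D3(BJ)/def2-SVP, in electronic energy in the gas phase, moves the barrier, counted from the separated molecules, by 0.7 kcal/mol, which counts as about the same. Going from B3LYP-D3(BJ)/def2-SVP to B3LYP-D3(BJ)/def2-TZVP//B3LYP-D3(BJ)/def2-SVP, in electronic energy in the gas phase, raises the barrier, counted from the separated molecules, by 3.3 kcal/mol. Going from B3LYP-D3(BJ)/def2-SVP to M06-2X/6-31G(d)//B3LYP-D3(BJ)/def2-SVP, in electronic energy in the gas phase, raises the barrier, counted from the separated molecules, by 2.9 kcal/mol. Going from B3LYP-D3(BJ)/def2-SVP to M06-2X/def2-TZVP//B3LYP-D3(BJ)/def2-SVP, in electronic energy in the gas phase, raises the barrier, counted from the separated molecules, by 6.1 kcal/mol.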